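Let us put the step on the board: `N#C[C:7]1=[CH:2]CC[CH:5]=[CH:1]1.COC(=O)[C:9]#[C:8]C(F)(F)F>>COC(=O)[C:9]1=[C:8](C(F)(F)F)[C@@H:2]2CC[C@H:5]1[CH:1]=[C:7]2C#N`. We look first at what sits on the reacting atoms. On the alkyne, C9 carries the ester group and C8 carries the trifluoromethyl group. The other partner is a six-membered ring with the cyano group on C7. C7 is bonded to C2 and C1, C1 is bonded to C5, and two methylene groups link C5 back to C2. Now we read across the arrow. C2-C8 forms and C5-C9 forms. C2-C7 drops to a single bond, C1-C5 drops to a single bond, and C7-C1 rises to a double bond. The triple bond C8-C9 ends as a double bond. The step drawn here, read from left to right, is a Diels-Alder reaction with an alkyne as the dienophile. Turning an acyl group about its bond to the alkyne carbon can give more than one saddle point, and this record holds one, so its barrier is not shown to be the lowest; in a check of twelve reactions of ester and ketone alkynes (b3lyp-d3bj with def2-svp, three starts each, one group turned) two or three were found, the next about as high as the lowest on ten.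

What would we anticipate from the drawing alone? The forecaster reasoned that the ester group and the trifluoromethyl group would both draw electrons from the alkyne. It thought the cyano group would pull electrons from the diene as well. The forecaster expected two electron-poor partners to match less well, so the barrier should be somewhat higher than with the unsubstituted ring. The ring should also hold the diene in its reactive shape and spare a conformational penalty. For the reaction energy, the forecaster judged that exchanging pi bonds for new carbon-carbon single bonds should be strongly exothermic. It expected the bicyclic framework to give back some of that gain, and it expected lost conjugation at the cyano group to do likewise, but this last premise is mistaken: the cyano group stays conjugated in the product, with the new C7-C1 double bond.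

Time for numbers, and we fix a convention: unless the sentence names something else, read every energy as electronic energy at ωB97M-V/def2-TZVP on geometries from B3LYP-D3(BJ)/def2-SVP in the gas phase and every barrier as measured from the separated molecules. On that footing the calculation gives a barrier of 13.2 kcal/mol in electronic energy above the separated molecules at ωB97M-V/def2-TZVP//B3LYP-D3(BJ)/def2-SVP in the gas phase. As to the height of this climb, the blind forecast of 22.0 kcal/mol for the barrier in electronic energy above the separated molecules at ωB97M-V/def2-TZVP//B3LYP-D3(BJ)/def2-SVP in the gas phase turned out 8.8 kcal/mol too high.

That is one number for one saddle point, and we can now change the kind of energy. Zero-point energy is the vibrational energy that a molecule keeps even in its lowest state, which the bare electronic energy leaves out. With that term included we arrive at a barrier of 14.4 kcal/mol in electronic energy with zero-point energy above the separated molecules at ωB97M-V/def2-TZVP//B3LYP-D3(BJ)/def2-SVP in the gas phase. Enthalpy is next on the board, with a barrier of 14.0 kcal/mol in enthalpy above the separated molecules at ωB97M-V/def2-TZVP//B3LYP-D3(BJ)/def2-SVP in the gas phase. For free energy we write a barrier of 29.0 kcal/mol in free energy (harmonic, 1 atm) above the separated molecules at ωB97M-V/def2-TZVP//B3LYP-D3(BJ)/def2-SVP in the gas phase. The low modes get their own line, and the treatment after Grimme gives a barrier of 29.4 kcal/mol in free energy (low modes after Grimme, 1 atm) above the separated molecules at ωB97M-V/def2-TZVP//B3LYP-D3(BJ)/def2-SVP in the gas phase. Then we change the standard state. The harmonic treatment now gives a barrier of 27.1 kcal/mol in free energy (harmonic, 1 M) above the separated molecules at ωB97M-V/def2-TZVP//B3LYP-D3(BJ)/def2-SVP in the gas phase. The Grimme treatment now gives a barrier of 27.5 kcal/mol in free energy (low modes after Grimme, 1 M) above the separated molecules at ωB97M-V/def2-TZVP//B3LYP-D3(BJ)/def2-SVP in the gas phase.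

Every barrier up to here counts from the separated molecules. The reactant end of the path is a minimum of its own, the complex of the two partners. From that minimum the calculation has a barrier of 19.8 kcal/mol in electronic energy above the complex of the two partners at ωB97M-V/def2-TZVP//B3LYP-D3(BJ)/def2-SVP in the gas phase. The same starting point in free energy gives a barrier of 22.6 kcal/mol in free energy (harmonic, 1 atm) above the complex of the two partners at ωB97M-V/def2-TZVP//B3LYP-D3(BJ)/def2-SVP in the gas phase. Counted from the complex of the two partners the barrier in electronic energy at B3LYP-D3(BJ)/def2-SVP in the gas phase is 9.6 kcal/mol higher than counted from the separated molecules. Keep basis-set superposition in mind: with a double-zeta basis, partners that sit close use each other's basis functions, so the complex and the saddle point both come out a few kcal/mol too low relative to the separated molecules.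

Now we follow the step to its end. The path closes with a reaction energy of -56.0 kcal/mol in electronic energy between the minima at the two ends of the path at ωB97M-V/def2-TZVP//B3LYP-D3(BJ)/def2-SVP in the gas phase. We also have a reaction energy of -54.1 kcal/mol in electronic energy between the minima at the two ends of the path at B3LYP-D3(BJ)/def2-SVP in the gas phase. The relaxed molecules give a reaction energy of -62.6 kcal/mol in electronic energy between the separate, relaxed molecules of the two sides at ωB97M-V/def2-TZVP//B3LYP-D3(BJ)/def2-SVP in the gas phase. The blind forecast of -40.0 kcal/mol for the reaction energy in electronic energy between the separate, relaxed molecules of the two sides at ωB97M-V/def2-TZVP//B3LYP-D3(BJ)/def2-SVP in the gas phase turned out 22.6 kcal/mol too high.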